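How far along its path does the saddle point of this reaction lie, and does the reaction go with the others of its class?

Let us start at the reactant end of the path, before any bond has started to change, and read the reaction as drawn: `C[C:9](C)=[S+:6][O-:1].CC/[CH:2]=[CH:4]/C=O>>CC[C@@H:2]1[O:1][S:6][C:9](C)(C)[C@H:4]1C=O`. The step drawn here, read from left to right, is a 1,3-dipolar cycloaddition of a sulfine (a thiocarbonyl oxide) to an alkene.

Take the two molecules on the left in turn. The reacting part of the sulfine is a chain of three atoms: C9, S6 and O1. C9 carries two methyl groups and no hydrogen, and a double bond joins it to S6. S6 carries the formal positive charge and has O1 as its other neighbour. O1 carries the formal negative charge and has no further neighbour.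

The alkene is a chain of five carbons, with the double bond between C2 and C4 drawn trans. C2 carries an ethyl group and one hydrogen. C4 carries one hydrogen and an aldehyde group, whose carbon is bonded directly to C4. That group is drawn unchanged on the right of the arrow.

Now read across the arrow. Two new bonds form: C9-C4 joins the carbon with the two methyl groups to the carbon with the aldehyde group, and O1-C2 joins the oxygen to the carbon with the ethyl group. C9-S6 drops to a single bond, and C4-C2 drops to a single bond. S6-O1 is drawn as a single line on both sides, and the product as drawn has no formal charges on S6 or O1. No bond breaks as drawn.

The product is a five-membered ring with no double bond in it. Walking round it gives C2, O1, S6, C9, C4 and back to C2. The ethyl group stays on C2, the two methyl groups on C9 and the aldehyde group on C4.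

Between the two ends of the path lies the saddle point, of exo shape, with the aldehyde's carbonyl group s-trans to the reacting double bond beside it, and there the reacting atoms form a ring of five atoms. How far have C9-C4 and O1-C2 come at that point?

At B3LYP-D3(BJ)/def2-SVP in the gas phase: electronic energies, counted from the complex of the two partners; a bond's progress is the share made of its change in Wiberg bond order between the path's two ends. 18.7 kcal/mol up to the saddle point, -22.8 kcal/mol from end to end of the path. The saddle point has C9-C4 at 2.39 Å (bond order 0.29) and O1-C2 at 1.96 Å (bond order 0.43). The 299 steps of its class, computed alike, have a median of 37% for how far the two forming bonds have come at the saddle point, and eight of ten lie between 33% and 39%; here it is 38% on the mean: this step lies at the upper edge of that span, within a point of its end. Of these steps the half with a reaction energy of -30.6 kcal/mol or under has its saddle points at a median of 36%, the other half at 38%: in this class the bonds have come less far at the saddle points of the more downhill steps; this step is of the less downhill half. Three classes, computed alike and ordered by their median reaction energies, each with that median and, behind it, the median of how far the bonds have come at its saddle points: a 1,3-dipolar cycloaddition of a nitrile imine to an alkene, 273 steps: -56.0 kcal/mol, 23%; this step's class, 299 steps: -30.6 kcal/mol, 37%; a loss of carbon monoxide from a furan-2,3-dione to an alpha-oxoketene, 158 steps: +18.8 kcal/mol, 69%. A next step of this step's class has 4 points to allow for around the class's median: eight of ten or more of its steps keep within that; less far the more downhill that next step is. A basis as small as def2-SVP describes oxidised sulfur poorly. B3LYP-D3(BJ)/def2-SVP puts this step's barrier too low: on the same geometries ωB97M-V/def2-TZVP gives 26.3 kcal/mol. At ωB97M-V/def2-TZVP the median reaction energy for this step's class would be about -27 kcal/mol in place of -30.6 kcal/mol.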